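`C[C:4](C)=[CH:8]OC(F)(F)F.C1CC1[C:9](=[O:3])[O:5][OH:10]>>C[C:4]1(C)[C@H:8](OC(F)(F)F)[O:10]1.C1CC1[C:9]([OH:3])=[O:5]`

`C[C:4](C)=[CH:8]Br.C1CC1[C:9](=[O:3])[O:5][OH:10]>>C[C:4]1(C)[C@@H:8](Br)[O:10]1.C1CC1[C:9]([OH:3])=[O:5]`

One class holds both reactions shown: taken from left to right as drawn, either one is an epoxidation of an alkene by a peracid (the Prilezhaev reaction).

In both the trifluoromethoxy member and the bromo member, the same peracid stands on the left-hand side: a three-membered carbon ring carries C9, C9 is double-bonded to O3 and single-bonded to O5, O5 is bonded to O10, and O10 is bonded to H10. Its partner on that side is an alkene: C4, with two methyl groups, is double-bonded to C8, which carries one hydrogen and the group that varies. The right-hand side of each reaction holds two molecules, an epoxide and a carboxylic acid. The epoxide ring is made of C4, C8 and O10.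

The right-hand side has three bonds that the left-hand side does not: C4-O10, C8-O10 and H10-O3. Two bonds are gone: O10-H10 and O10-O5. As drawn, C4-C8 drops to a single bond, O5-C9 rises to a double bond and C9-O3 drops to a single bond. In the acid, H10 therefore sits on O3, and O5 is the carbonyl oxygen.

The one changed group is the one on C8: a trifluoromethoxy group in the trifluoromethoxy member, bonded to C8 through its oxygen, and a bromine atom in the bromo member. On the left-hand side this group sits directly on C8, an atom of the alkene double bond. On the right-hand side it sits on C8 again, now a ring atom of the epoxide and bonded to O10.

For both members the reaction energy is taken between the separate, relaxed molecules of the two sides, right-hand side less left-hand side; neither the kind of energy nor the medium changes: each number is an electronic reaction energy in the gas phase; lower means further towards the negative; at 1.0 kcal/mol or less apart, two reaction energies are too close to call; the four numbers rest on the structures optimised at B3LYP-D3(BJ)/def2-SVP. Taken at B3LYP-D3(BJ)/def2-SVP, the reaction energy is -52.7 kcal/mol in the trifluoromethoxy member's case and -50.3 kcal/mol in the bromo member's; the two differ by 2.4 kcal/mol, with the trifluoromethoxy member the lower. The reaction energies at B3LYP-D3(BJ)/def2-TZVP are -49.6 kcal/mol (the trifluoromethoxy member) and -47.7 kcal/mol (the bromo member); the two differ by 1.9 kcal/mol, with the trifluoromethoxy member the lower. The bromo member's reaction energy less the trifluoromethoxy member's equals the energy of an exchange on paper, in which the bromo member's reaction runs forwards and the trifluoromethoxy member's backwards. From B3LYP-D3(BJ)/def2-SVP to B3LYP-D3(BJ)/def2-TZVP, +3.1 kcal/mol is the shift of the trifluoromethoxy member's reaction energy and +2.6 kcal/mol that of the bromo member's; that takes the difference from +2.4 kcal/mol to +1.9 kcal/mol: a change of 0.5 kcal/mol. Within the class (756 counted pairs from 492 reactions), 0.2 kcal/mol is the median size of a difference's change, 2.8 kcal/mol that of a reaction energy's shift; in eight pairs out of ten the change is 0.5 kcal/mol or less; a lower member can be named at B3LYP-D3(BJ)/def2-SVP in 418 pairs: at B3LYP-D3(BJ)/def2-TZVP the same member is lower in 401, the other in none, and the call is too close in 17; this pair was itself counted for the class. If a pair is a new one of this class, carry the difference at B3LYP-D3(BJ)/def2-SVP over unchanged; eight times out of ten the difference at B3LYP-D3(BJ)/def2-TZVP lies within 0.5 kcal/mol of that; in 401 of the 418 ranked pairs the lower member stays the same; one reaction energy alone shifts by 2.8 kcal/mol in the median, at least double the 0.2 kcal/mol of a difference; the accuracy of either level is not what these counts test. This pair: a change of 0.5 kcal/mol in the difference, within the 0.5 kcal/mol that covers eight pairs in ten; and the trifluoromethoxy member keeps the lower reaction energy from B3LYP-D3(BJ)/def2-SVP to B3LYP-D3(BJ)/def2-TZVP.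

How often such an estimate holds was counted on some computed cases of the class; for further cases it may hold less often.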